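The two molecules as drawn are a trimethylsilyl azide and methyl acrylate, and the product is a five-membered ring that holds three nitrogen atoms and two carbon atoms and carries the silyl group and the ester group: `C[Si](C)(C)[N:4]=[N+:6]=[N-:8].COC(=O)[CH:2]=[CH2:1]>>COC(=O)[C@@H:2]1[N:8]=[N:6][N:4]([Si](C)(C)C)[CH2:1]1`. Two bonds form, N4-C1 and N8-C2. In the calculation, the reactant end of the path is one complex in which the two partners lie side by side.

Reactant end of the path, transition state, product end: in that order, the labelled atoms' IAO charges, at B3LYP-D3(BJ)/def2-SVP, in e: N4 -0.52, -0.41, -0.35; N6 0.35, 0.20, -0.01; N8 -0.26, -0.17, -0.21; C1 -0.22, -0.21, -0.18; C2 -0.18, -0.22, -0.09.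

N6 is the central nitrogen of the azide, drawn with a formal positive charge between its two nitrogen neighbours, and on the way to the transition state N6 has become more negative by 0.15 e: the largest such shift among the labelled atoms. N4 is the nitrogen that carries the trimethylsilyl group, and among the labelled atoms N4 has become more positive by 0.11 e on the way to the transition state, more than any other.

Again reactant end, transition state, product end of the path: the Wiberg orders (IAO basis, at B3LYP-D3(BJ)/def2-SVP) of the bonds that change: N4-C1 0.00, 0.46, 0.97; N8-C2 0.00, 0.34, 0.96; N4-N6 1.59, 1.43, 1.21; C1-C2 1.91, 1.45, 1.00; N6-N8 2.26, 2.11, 1.78.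

Over the bonds that form or break (N4-C1 and N8-C2), and not over those that only change their order, the synchronicity at the transition state comes to 0.86; at 1 all of them would have gone through the same share of their change in bond order. N4-C1 joins the silyl-bearing nitrogen to the methylene end of the acrylate, and in the mode that belongs to the single imaginary frequency of 471i cm-1 at the transition state, N4-C1 has the largest share of the stretching of the two forming bonds: 60%. Reactant end of the path, transition state, product end: in that order, the sum of the Wiberg orders of the changing bonds that end at one atom: N6 (N4-N6 and N6-N8): 3.85, 3.54, 2.99, the transition state's neither the lowest nor the highest of the three by as much as 0.10; N4 (N4-C1 and N4-N6): 1.59, 1.89, 2.18, the transition state's neither the lowest nor the highest of the three by as much as 0.10.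

For the closure of the ring at the azide and the alkene of the acrylate the computed path has a barrier of 17.3 kcal/mol in electronic energy above the separated molecules at ωB97M-V/def2-TZVP//B3LYP-D3(BJ)/def2-SVP in the gas phase.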